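On seeing the structures, the forecaster thought of a ring closure in which both new bonds would be made in one transition state. The drawn species allow that reading. Partner A is `[CH2-:4]/[N+:2](C)=[CH:6]/C#N`, which bears N2, C4 and C6, and partner B is `C[C:8]#[C:9]CO`, which bears C8 and C9. In partner A the nitrogen N2 carries a formal positive charge and a methyl group; C4 is a methylene end with a formal negative charge, and C6 bears the cyano group. In partner B the triple bond C8-C9 has a methyl group on C8 and a hydroxymethyl group on C9. The product `C[C:8]1=[C:9](CO)[CH2:4][N:2](C)[C@H:6]1C#N` is a five-membered ring, in which C6-C8 forms and C4-C9 forms.

The forecaster reasoned that the methylene end would hold the greater share of negative charge. It reasoned that the cyano group should draw charge away from the other end of partner A. To the forecaster the two substituents of the alkyne differed too little to matter, so the lengths at the transition state should be set by partner A. C4-C9 was therefore expected to be the shorter of the two forming bonds there, and C6-C8 was expected to be the longer. On the barrier, the forecaster argued that an alkyne without an activating group and a partner A damped by its cyano group would give only a middling match of frontier orbitals. The forecaster judged that additions of this kind should nevertheless be easy, and it concluded that the barrier would lie in a middle range. The forecaster assumed that the step would release much energy, since two pi bonds would become two sigma bonds. With forming bonds still long at the saddle point, the transition state was expected to be early.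

The optimised saddle point is characterised by a single imaginary frequency of 306i cm-1. Its geometry comes next, beginning with the bond to the cyano-bearing carbon: the structure has C6-C8 at 2.50 Å at the transition state. The forecast of 2.45 Å for C6-C8 is 0.05 Å shorter than the calculated value and counts as a hit. At the methylene end, the same structure has C4-C9 at 2.34 Å. For this second distance, the forecast of 2.25 Å for C4-C9 is 0.09 Å shorter than the calculated value and counts as a hit.

How much bonding these distances carry is a matter of bond orders, and here the bond orders are of Wiberg's kind, in the IAO basis and the charges are IAO charges, at B3LYP-D3(BJ)/def2-SVP. By that count, C6-C8 has covered 20% of the way to its product bond order at the transition state, and C4-C9 has covered 25% of the way to its product bond order. As to the position of the saddle point along the path, the blind forecast that the transition state would be early holds: the saddle point is early.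

The energies remain, and a convention is needed for them: unless something else is named, an energy here is an electronic energy at PBE0-D3(BJ)/def2-TZVP on geometries from B3LYP-D3(BJ)/def2-SVP in the gas phase, and a barrier is counted from the separated molecules. For the step as a whole the calculation gives a reaction energy of -77.0 kcal/mol in electronic energy between the separate, relaxed molecules of the two sides at PBE0-D3(BJ)/def2-TZVP//B3LYP-D3(BJ)/def2-SVP in the gas phase. The climb to the saddle point comes out as a barrier in electronic energy above the separated molecules at PBE0-D3(BJ)/def2-TZVP//B3LYP-D3(BJ)/def2-SVP in the gas phase that comes to 1.0 kcal/mol. Regarding that height, the blind forecast of 15.0 kcal/mol for the barrier in electronic energy above the separated molecules at PBE0-D3(BJ)/def2-TZVP//B3LYP-D3(BJ)/def2-SVP in the gas phase lies 14.0 kcal/mol over the calculated value.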